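Let us start from what is on the board. The methyl member is `C=[C:3](C)[C:9](=[O:8])[CH:2]=[C:5](N)N`, the hydrogen member is `C=[CH:3][C:9](=[O:8])[CH:2]=[C:5](N)N`. In both, C3 is an alkenyl carbon joined to the carbonyl carbon C9, which carries O8. C9 is joined to C2, and C2 is double-bonded to C5, the carbon that bears two amino groups. The step is `C=[C:3](C)[C:9](=[O:8])[CH:2]=[C:5](N)N>>C=[C:3](C)[C:5](N)(N)[CH:2]=[C:9]=[O:8]`. The bond C9-C3 breaks, the bond C5-C3 forms, and the reacting atoms C3, C9, C2 and C5 make a ring of four atoms at the transition state. The one thing we change sits directly on C3, the atom that gives up one bond and takes on another: a methyl group in one case, a hydrogen in the other.

What would one say from the drawings alone? The forecaster pictured C3 travelling with its electron pair and being somewhat carbanion-like during the transfer. It reasoned that a methyl group on such a carbon would be mildly destabilizing. The forecaster argued further that the methyl group would be pressed against the amino groups on C5 and against the carbonyl end. Both effects were expected to be moderate and to point the same way, and the forecaster expected the hydrogen member to have the barrier of smaller height.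

Now we need energies, and the convention goes on the board once: what follows is electronic energy at ωB97M-V/def2-TZVP on geometries from B3LYP-D3(BJ)/def2-SVP in the gas phase wherever nothing else is named, with each barrier counted from the minimum at the reactant end of the path. The calculation gives the effect of the change directly: the barrier in electronic energy above the minimum at the reactant end of the path at ωB97M-V/def2-TZVP//B3LYP-D3(BJ)/def2-SVP in the gas phase of the methyl member lies 1.3 kcal/mol above that of the hydrogen member. On the direction: the blind forecast that the hydrogen member would have the lower barrier holds: the barrier in electronic energy above the minimum at the reactant end of the path at ωB97M-V/def2-TZVP//B3LYP-D3(BJ)/def2-SVP in the gas phase for the hydrogen member, 64.0 kcal/mol, is lower than that for the methyl member, 65.3 kcal/mol. On the size of the gap: the blind forecast of 2.0 kcal/mol for the gap by which the hydrogen member would lie below the other, both barriers taken in electronic energy above the minimum at the reactant end of the path at ωB97M-V/def2-TZVP//B3LYP-D3(BJ)/def2-SVP in the gas phase, came out 0.7 kcal/mol too large, which counts as a hit.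

Next we look at the two saddle points themselves. The methyl group stands on C3, and we take the new bond to C5 to begin with. By the calculation, C5-C3 at the transition state of the methyl member, 2.08 Å, is longer than that bond at the transition state of the hydrogen member, 2.02 Å. Within the methyl member, C5-C3 at the transition state of the methyl member, 2.08 Å, is longer than C9-C3, 2.01 Å, and within the hydrogen member, C5-C3 at the transition state of the hydrogen member, 2.02 Å, is longer than C9-C3, 1.94 Å. For how far each bond has come we need a definition: the bond orders are of Wiberg's kind, in the IAO basis, at B3LYP-D3(BJ)/def2-SVP. With that in hand, the calculation finds that the two members are about the same in the share of its change in bond order that C5-C3 has made and the share of its change in bond order that C9-C3 has made, all at the transition state. As to its place on the path, the transition state is central in both members. At the far end of the step, the reaction energy in electronic energy between the minima at the two ends of the path at ωB97M-V/def2-TZVP//B3LYP-D3(BJ)/def2-SVP in the gas phase for the methyl member, 22.2 kcal/mol, is higher than that for the hydrogen member, 20.3 kcal/mol.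

That leaves the bond that C3 gives up. And the C9-C3 distance at the transition state?

In this pair the lower barrier in electronic energy above the minimum at the reactant end of the path at ωB97M-V/def2-TZVP//B3LYP-D3(BJ)/def2-SVP in the gas phase goes with the shorter C9-C3 distance at the transition state.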